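What could the forecaster see, and what lay beyond its sight? It could see the structures, the bonds that change, the level, the medium and the question put. It could see no number of the calculation. Its figures could come from reasoning alone.

What is the step? As drawn, it runs `C/[CH:5]=[CH:3]/[CH2:1][O:2]/[CH:9]=[CH:4]/c1cccc(Cl)c1>>C[C@@H:5]([CH:3]=[CH2:1])[C@H:4](c1cccc(Cl)c1)[CH:9]=[O:2]`. As drawn, from left to right, this step is a Claisen-type [3,3]-sigmatropic rearrangement of an allyl vinyl or allyl aryl ether, sulfide or amine.

Which atoms take part? In the reactant, O2 links C1 to C9. C1 carries C3, and C3 is double-bonded to C5, which bears a methyl group. C9 is double-bonded to C4, which bears a chlorophenyl ring. Across this chain C4-C5 forms and O2-C1 breaks. In the same step C9-O2 rises to a double bond and C1-C3 rises to a double bond, while C3-C5 drops to a single bond and C4-C9 drops to a single bond. The drawn product therefore has an aldehyde group at C9 and a vinyl group at C5, with C4 and C5 now joined. The transition state in question has the six atoms C5, C3, C1, O2, C9 and C4 in a ring, lying roughly as in the boat form of cyclohexane.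

How high should the barrier be? The forecaster reasoned that the methyl group on C5 and the aryl ring on C4 would add cost at the forming bond. It pictured the two groups forced into an eclipsed-like relationship in the boat. Against this, the forecaster argued that the aryl ring could spread out the partial radical or ionic character developing at C4. The methyl group was thought to give a little stabilization of the same kind. The forecaster expected the barrier to include the penalty for ordering the chain into a cycle.

How long should the two bonds be at the saddle point? The forecaster reasoned that the aryl group should favour a more dissociative character at the transition state. It expected the forming bond to be long and the breaking carbon-oxygen bond to be stretched.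

What should the transition state look like? The forecaster expected a strongly downhill reaction to the aldehyde, which it mistakenly took to be conjugated, though the carbonyl group sits on the saturated carbon C4. It reasoned that the new bond should still be long at the saddle point, and that the old one should be only partly broken. The forecaster concluded that the transition state should be neither clearly early nor late, but central.

The calculation takes over from here. The setting, unless another is named: free energy (harmonic, 1 M), ωB97M-V/def2-TZVP//B3LYP-D3(BJ)/def2-SVP, the gas phase, with a barrier measured from the minimum at the reactant end of the path.

How high is the climb? The calculation arrives at a barrier of 32.9 kcal/mol above the minimum at the reactant end of the path, in free energy (harmonic, 1 M) at ωB97M-V/def2-TZVP//B3LYP-D3(BJ)/def2-SVP in the gas phase. The blind forecast of 32.0 kcal/mol for the barrier in free energy (harmonic, 1 M) above the minimum at the reactant end of the path at ωB97M-V/def2-TZVP//B3LYP-D3(BJ)/def2-SVP in the gas phase turned out 0.9 kcal/mol too low, which counts as a hit.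

What does the whole step come to? It closes with a reaction energy that comes to -13.2 kcal/mol between the minima at the two ends of the path, in free energy (harmonic, 1 M) at ωB97M-V/def2-TZVP//B3LYP-D3(BJ)/def2-SVP in the gas phase.

What has happened to the breaking bond at the saddle point? The optimised structures set O2-C1 at 1.43 Å at the reactant end of the path beside O2-C1 at 2.09 Å at the transition state. The forecast of 2.00 Å for O2-C1 turned out 0.09 Å too short, which counts as a hit.

And the forming bond? The computed path sets C4-C5 at 1.56 Å at the product end of the path beside C4-C5 at 2.52 Å at the transition state. The forecast of 2.30 Å for C4-C5 turned out 0.22 Å too short.

Where does the charge stand on the atoms of the breaking bond? Here the charges are IAO charges and the bond orders are of Wiberg's kind, in the IAO basis, at B3LYP-D3(BJ)/def2-SVP. The oxygen carries -0.31 e on O2 at the reactant end of the path, set beside -0.43 e on O2 at the transition state. Its carbon partner carries -0.04 e on C1 at the reactant end of the path, set beside -0.14 e on C1 at the transition state.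

What do the bond orders say of the ring at the saddle point? The two drawn bonds appear as C4-C5 with a bond order of 0.23 and O2-C1 with a bond order of 0.30. Two of the remaining ring bonds appear as C9-O2 with a bond order of 1.49 and C1-C3 with a bond order of 1.47. The last two appear as C4-C9 with a bond order of 1.40 and C3-C5 with a bond order of 1.48.

How far along is the step at that point? The path runs in one stage. C4-C5 stands at 24% of its change in bond order at the transition state, and O2-C1 stands at 68% of its change in bond order. O2-C1 is further along than C4-C5 at the transition state. The two forming and breaking bonds have made 46% of their change in bond order on average at the transition state. The blind forecast that the transition state would be central holds: this is a central transition state.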